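Which atoms make up the ring in which the bonds change? The reaction as drawn is `C[C:7]1=[CH:5]CC[CH:2]=[CH:9]1.c1coc([CH:6]=[O:3])n1>>C[C:7]1=[CH:9][C@@H:2]2CC[C@H:5]1[C@H:6](c1ncco1)[O:3]2`. Reading round the labels gives C5, C6, O3, C2, C9 and C7, and at the saddle point, which is endo, these six reacting atoms form the ring. C7 carries the methyl group, and C6 carries the five-membered ring with its oxygen and nitrogen. As drawn, from left to right, this step is a hetero-Diels-Alder reaction of a diene with a heterodienophile.

What has to change inside that ring? C5-C6 forms and C2-O3 forms, and these two new bonds join the molecules. C6-O3, C5-C7 and C9-C2 each drop to a single bond, while C7-C9 rises to a double bond.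

Before any number is quoted, a sceptic asks where the structures come from. The saddle point and the minima on both sides were optimised at B3LYP-D3(BJ)/def2-SVP, and every other level named below is a single point on those structures. How high is the barrier, then, and how much of the answer belongs to the level? One convention comes ahead of the numbers: unless something else is named, an energy here is an electronic energy at B3LYP-D3(BJ)/def2-SVP in the gas phase and a barrier is counted from the separated molecules.

The calculation at the level of the optimisation brings a barrier of 12.8 kcal/mol above the separated molecules, in electronic energy at B3LYP-D3(BJ)/def2-SVP in the gas phase. What separates the two ends of the step? Here the answer is a -20.8 kcal/mol reaction energy between the separate, relaxed molecules of the two sides, in electronic energy at B3LYP-D3(BJ)/def2-SVP in the gas phase.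

Now the doubt about the basis set: what does a change of basis set alone do to these two numbers? The single point with the functional unchanged yields a barrier of 17.1 kcal/mol above the separated molecules, in electronic energy at B3LYP-D3(BJ)/def2-TZVP//B3LYP-D3(BJ)/def2-SVP in the gas phase. With B3LYP-D3(BJ)/def2-SVP as the reference, B3LYP-D3(BJ)/def2-TZVP//B3LYP-D3(BJ)/def2-SVP gives a barrier, counted from the separated molecules, that is 4.3 kcal/mol higher, in electronic energy in the gas phase. For the two ends of the step, the same single points supply a -13.4 kcal/mol reaction energy between the separate, relaxed molecules of the two sides, in electronic energy at B3LYP-D3(BJ)/def2-TZVP//B3LYP-D3(BJ)/def2-SVP in the gas phase.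

What happens when the name of the functional changes as well, with this basis set kept? The next single point delivers a barrier of 18.1 kcal/mol above the separated molecules, in electronic energy at M06-2X/def2-TZVP//B3LYP-D3(BJ)/def2-SVP in the gas phase. With B3LYP-D3(BJ)/def2-SVP as the reference, M06-2X/def2-TZVP//B3LYP-D3(BJ)/def2-SVP gives a barrier, counted from the separated molecules, that is 5.3 kcal/mol higher, in electronic energy in the gas phase. Its figure for the ends of the step is a -22.3 kcal/mol reaction energy between the separate, relaxed molecules of the two sides, in electronic energy at M06-2X/def2-TZVP//B3LYP-D3(BJ)/def2-SVP in the gas phase.

One more functional remains to be asked about, and the same two questions go to it. For the saddle point the calculation returns a barrier of 20.2 kcal/mol above the separated molecules, in electronic energy at ωB97X-D/def2-TZVP//B3LYP-D3(BJ)/def2-SVP in the gas phase. Between the ends of the step stands a -20.0 kcal/mol reaction energy between the separate, relaxed molecules of the two sides, in electronic energy at ωB97X-D/def2-TZVP//B3LYP-D3(BJ)/def2-SVP in the gas phase. Set against the starting level, the last shift is this one: with B3LYP-D3(BJ)/def2-SVP as the reference, ωB97X-D/def2-TZVP//B3LYP-D3(BJ)/def2-SVP gives a barrier, counted from the separated molecules, that is 7.4 kcal/mol higher, in electronic energy in the gas phase.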